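Before anything is claimed, look at what is drawn: `O=c1n2n(c(n1[CH:5]CNC1CCCCC1)=O)CC=C[C@@H]2C(=O)NC[C@H]1CC[C@@H](CC1)N.[CH:8](=[CH2:3])C(=O)OC>>n12CC=C[C@@H](n2c(n(c1=O)[C@@H:5]([CH2:3][CH:8]C(OC)=O)CNC1CCCCC1)=O)C(=O)NC[C@H]1CC[C@@H](CC1)N` In the substrate, C5 is the carbon with the open valence. It carries one hydrogen, a ring nitrogen that stands between two carbonyl groups, and a methylene group bearing a cyclohexylamino group. In the methyl acrylate, C3 is the bare methylene end and C8 holds the ester group. Which bonds have to change? C5-C3 forms and C3-C8 becomes single. In the product the open valence sits on C8.

The change drawn is an addition of a carbon radical to an alkene that bears an acceptor group.

What could be foreseen from the structures alone? The forecaster reasoned that the nitrogen lone pair should give C5 some nucleophilic character, but the forecaster thought the two carbonyl groups would draw that pair away. The forecaster expected C5 to pair well with the electron-poor alkene, whose acceptor orbital should be largest at C3. The forecaster reasoned that the step should be clearly exothermic, with a carbon-carbon sigma bond replacing a pi bond and the product radical conjugated with the ester group. It expected an early transition state with a long forming bond. The forecaster reasoned that a barrier counted from the gathered partners should carry only the entropy cost of stiffening soft modes. It expected contacts between the partners to be partly lost at the transition state, which should push the barrier slightly up.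

What does the saddle point look like? The computed structure shows C5-C3 measuring 2.26 Å at the saddle and C3-C8 at 1.36 Å at the saddle. The forecast of 2.30 Å for C5-C3 turned out 0.04 Å too long. And on either side of it? The optimised structures have C3-C8 of length 1.33 Å at the reactant end and C3-C8 at 1.48 Å at the path's product end. The product carries a C5-C3 separation of 1.54 Å at the product end.

What remains to be known is the energy. Here, gas-phase free energy (Grimme's treatment of low modes, at 298 K and 1 atm) is meant, measured from the complex of the two partners. Behind both energies and geometries stands OrbMol v2, a neural network potential. The climb comes out as a 6.4 kcal/mol barrier. The blind forecast of 8.5 kcal/mol for the barrier proved 2.1 kcal/mol too high. And where does the step finish? The calculation arrives at a reaction energy of -19.1 kcal/mol, between the path's two minima. The start is one located arrangement of the partners, in one conformer, which need not be the lowest. The potential approximates ωB97M-V in def2-TZVPD.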